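The formyl member: `CC(=O)[N-:4][N+:5](C)=[CH2:2].O=C[CH:8]=[CH2:9]>>CC(=O)[N:4]1[N:5](C)[CH2:2][CH2:9][C@H:8]1C=O`. The methyl member: `CC(=O)[N-:4][N+:5](C)=[CH2:2].C[CH:8]=[CH2:9]>>CC(=O)[N:4]1[N:5](C)[CH2:2][CH2:9][C@@H:8]1C`. Taken from left to right as drawn, the one reaction is a 1,3-dipolar cycloaddition of an azomethine imine to an alkene and so is the other.

The azomethine imine is one and the same molecule in the formyl member and the methyl member, `CC(=O)[N-:4][N+:5](C)=[CH2:2]`: an acetyl group on N4, a methyl group on N5, and a methylene end C2 double-bonded to N5, with a formal negative charge on N4 and a formal positive charge on N5. Its partner on the left-hand side is an alkene in each member, with a terminal methylene carbon C9 double-bonded to C8: `O=C[CH:8]=[CH2:9]` in the formyl member, `C[CH:8]=[CH2:9]` in the methyl member. On the right-hand side of each member stands one neutral molecule with a five-membered ring of N4, N5, C2, C9 and C8. Two bonds form, the same two in each member: C2-C9 and N4-C8. C2-N5 drops to a single bond. C9-C8 drops to a single bond as well. The formal charges on N4 and N5 are gone. The one group that is changed stands on C8, a formyl group in the formyl member, a methyl group in the methyl member. On the left-hand side it sits on an alkene carbon, on the right-hand side on the ring carbon bound to N4, and on each side C8 is an atom whose bonds change.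

Both reaction energies are defined alike: the difference between the separate, relaxed molecules of the two sides, with the left-hand side subtracted; in the solvent model no structure is relaxed again: reactants and products stand as optimised in the gas phase; the reaction energies compared are electronic ones, from the single level B3LYP-D3(BJ)/def2-SVP; lower means more negative or less positive, and a lower member is named only where the two differ by more than 1.0 kcal/mol. In the gas phase, -46.9 kcal/mol is computed as the reaction energy of the formyl member, -49.0 kcal/mol as that of the methyl member: a difference of 2.1 kcal/mol, and the methyl member lies lower. The formyl member has a reaction energy of -42.2 kcal/mol in a conductor-like polarizable continuum model of acetonitrile, the methyl member one of -46.2 kcal/mol: a difference of 4.0 kcal/mol, and the methyl member lies lower. Subtracting the formyl member's reaction energy from the methyl member's gives the energy of a formal exchange: the methyl member's reaction forwards, the formyl member's backwards. Putting the conductor-like model of acetonitrile in place of the gas phase shifts the formyl member's reaction energy by +4.7 kcal/mol and the methyl member's by +2.8 kcal/mol; the difference reads -2.1 kcal/mol in the gas phase and -4.0 kcal/mol in the conductor-like model of acetonitrile and so changes by 1.9 kcal/mol. Within the class (113 counted pairs from 146 reactions), a reaction energy shifts by 4.2 kcal/mol in the median, a difference by 1.0 kcal/mol (sizes only); eight in ten differences change by 1.7 kcal/mol at most; for the 82 pairs that can be ranked in the gas phase, the ranking in the conductor-like model of acetonitrile is the same in 71, reversed in 1 and too close to call in 10; this pair is part of that count. Given a further pair from this class, take the difference as it stands in the gas phase and use that value in the conductor-like model of acetonitrile: eight pairs out of ten stay within 1.7 kcal/mol; of the 82 ranked pairs the ranking survives in 71; single reaction energies are shifted at least twice as much, 4.2 kcal/mol against 1.0 kcal/mol in the median; the 1.7 kcal/mol reflects how the differences scatter, not how accurate the continuum model is. For this pair the rule is off by 1.9 kcal/mol, a miss outside the 1.7 kcal/mol that covers eight pairs in ten; in the gas phase as in the conductor-like model of acetonitrile, the lower reaction energy belongs to the methyl member.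

How often such an estimate holds was counted on some computed cases of the class; for further cases it may hold less often.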